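Exam question: what are the two molecules in `C[C:1](=[O:7])[SiH2:5]c1ccc(C#N)cc1>>C[C:1][O:7][SiH2:5]c1ccc(C#N)cc1`, and which bonds between the labelled atoms are new on the product side and which are gone?

On the reactant side, C1 is a carbonyl carbon: it bears a methyl group, has a double bond to O7, and has a single bond to Si5. Si5 belongs to a silyl group that carries two hydrogens and a para-cyanophenyl ring.

As drawn, from left to right, this step is a 1,2-shift of silicon from carbon to oxygen in an acylsilane.

The reactant, `C[C:1](=[O:7])[SiH2:5]c1ccc(C#N)cc1`, is a neutral acylsilane with no formal charge on any atom. The product, `C[C:1][O:7][SiH2:5]c1ccc(C#N)cc1`, is its neutral isomer, with one molecule on each side of the arrow. In the product, C1 is a carbene carbon as drawn: it has two bonds and carries no hydrogen. O7 and Si5 are both attached to C1 in the reactant, and C1 is the middle atom of that three-atom unit. In the product, the chain runs from C1 through O7 to Si5, and O7 is the middle atom. One bond forms and one breaks. Si5-O7 is the new bond, joining two atoms that share no bond in the reactant. Si5-C1 is lost. C1-O7 drops to a single bond. Counted by drawn bonds, C1 has four in the reactant and two in the product, O7 has two on each side, and Si5 has four on each side.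

In this class one molecule becomes another; the level is B3LYP-D3(BJ)/def2-SVP in the gas phase, for geometries and harmonic frequencies too; a reaction energy here is the product side's energy less the reactant side's, taken between the reactant and the product, each at its lowest located minimum. A correction of -0.7 kcal/mol leads from this step's reaction energy of 33.0 kcal/mol in electronic energy to 32.3 kcal/mol with zero-point energy. Every vibration keeps some energy even at absolute zero, its zero-point energy; as many molecules leave as entered, and what changes is how stiff the vibrations are. Class aside, over 14,077 computed steps in which one molecule becomes another, none larger than 26 non-hydrogen atoms, the corrections centre on a median of 0.0 kcal/mol, with four in five between -0.9 kcal/mol and +1.8 kcal/mol; a step of an unknown class can go by its electronic reaction energy alone, give or take 1.8 kcal/mol. Within the class, over 105 counted steps, the correction has its median at -0.7 kcal/mol; -0.9 kcal/mol to -0.3 kcal/mol holds four of five; this step lies inside that range. Knowing the class sharpens the estimate: take 0.7 kcal/mol off the electronic reaction energy of a further step to reach the one with zero-point energy, margin 0.4 kcal/mol, as far as that range reaches from the median; the two margins come from how far the corrections scatter; the error of the level itself is in neither. Worked on this step, the rule by the count of molecules keeps 33.0 kcal/mol; computed: 32.3 kcal/mol; 0.7 kcal/mol apart, inside the count's margin of 1.8 kcal/mol. The class's rule on this step: 33.0 kcal/mol less 0.7 kcal/mol gives 32.3 kcal/mol, which is the computed value to the tenth; of the two the class's rule lands nearer.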